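The bonds to be made and broken are read from the two structures of `FC(F)[C:5]#[N+:2][N-:1][CH:8]=[CH2:9]>>FC(F)[C:5]1=[N:2][N:1]=[CH:8][CH2:9]1`. As drawn, from left to right, this step is a 1,5-electrocyclisation of an N-vinyl nitrile imine. Five atoms form the reacting chain of the reactant, in the sequence C5, N2, N1, C8, C9. C5 and N2 are joined by a triple bond, N2 and N1 by a single bond, N1 and C8 by a single bond, and C8 and C9 by a double bond. Two formal charges are drawn: a positive one on N2 and a negative one on N1. C5 carries the difluoromethyl group and bears no hydrogen. N1 bears nothing beyond its two chain neighbours, N2 and C8. C8 bears one hydrogen, and C9 is a methylene end with two hydrogens. The two ends of the chain, C5 and C9, are unconnected in the reactant, and C5-C9 is the one bond that has to be made. Nothing is broken outright: no atom leaves, and every connection along the chain remains. The other changes are changes of bond order. C8-C9 drops to a single bond, and N1-C8 rises to a double bond. C5-N2, triple in the reactant, is double in the product. N1-N2 is drawn as a single bond on both sides. The product is a neutral five-membered ring of C5, N2, N1, C8 and C9, in which C9 now bears its two hydrogens between C5 and C8. In this class one molecule passes through the saddle point; level, geometries and harmonic frequencies: B3LYP-D3(BJ)/def2-SVP, gas phase; both barriers count from the reactant at its lowest located minimum. Zero-point energy is what a molecule's vibrations keep at absolute zero; a barrier takes in its change from starting point to saddle point. 16.6 kcal/mol in electronic energy, 15.9 kcal/mol with zero-point energy: a correction of -0.7 kcal/mol. 99 reactions counted for the class: a median correction of -0.7 kcal/mol, four in five between -0.8 kcal/mol and -0.5 kcal/mol. Among these reactions a correction of -0.7 kcal/mol brought the electronic barrier to the one with zero-point energy, within a margin of 0.2 kcal/mol, in at least four cases in five. Here: 15.9 kcal/mol with the median correction, 15.9 kcal/mol by the calculation: 0.0 kcal/mol apart, inside the margin.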